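In `[H]/[N:9]=[C:2](\N)[NH:5][N:3](C)[CH:8]=[CH2:10]` the hydrazine nitrogen N3 carries a methyl group and a vinyl group, C8 being the vinyl carbon bonded to N3 and C10 the terminal carbon that holds H10. The neighbouring nitrogen N5 bears one hydrogen and is bonded to C2, the carbon of an amidine-type unit. C2 also holds an amino group and is doubly bonded to the imine nitrogen N9, which has one hydrogen of its own.

The products are `C[N-:3][NH+:5]=[C:2](N)[NH2:9]` and `[CH:10]#[CH:8]`. To reach them, H10 has to pass from carbon to nitrogen: C10-H10 breaks and N9-H10 forms. In the same step N3-C8 breaks, which releases the two vinyl carbons as ethyne, and C8-C10 rises to a triple bond. In the fragment that remains, C2-N9 drops to a single bond and N5-C2 rises to a double bond, with a formal negative charge drawn on N3 and a formal positive charge on N5. At the saddle point the reacting atoms form a ring of seven: N9, C2, N5, N3, C8, C10 and H10.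

The saddle point and the minima on both sides were optimised at B3LYP-D3(BJ)/def2-SVP; every other level enters as a single point on those geometries. Two questions are open. How high is the barrier of this step? And how much does the number move when the level changes? On conventions, what follows is electronic energy at B3LYP-D3(BJ)/def2-SVP in the gas phase wherever nothing else is named, with each barrier counted from the minimum at the reactant end of the path.

The shifts come first, beginning with the level that keeps the same basis set. Set against B3LYP-D3(BJ)/def2-SVP, B3LYP/def2-SVP//B3LYP-D3(BJ)/def2-SVP moves the barrier, counted from the minimum at the reactant end of the path, by 0.7 kcal/mol, which counts as about the same, both in electronic energy in the gas phase. Next comes the level that differs in both parts of its name. Set against B3LYP-D3(BJ)/def2-SVP, M06-2X/def2-TZVP//B3LYP-D3(BJ)/def2-SVP raises the barrier, counted from the minimum at the reactant end of the path, by 1.5 kcal/mol, both in electronic energy in the gas phase.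

The barriers themselves are taken in the same order of levels. According to the calculations, the barrier in electronic energy above the minimum at the reactant end of the path in the gas phase, always with the saddle point and the minima on both sides as optimised at B3LYP-D3(BJ)/def2-SVP, comes to 85.0 kcal/mol at B3LYP-D3(BJ)/def2-SVP, 84.3 kcal/mol at B3LYP/def2-SVP and 86.5 kcal/mol at M06-2X/def2-TZVP.

What of the energy between the two ends of the path? For the geometry's own level the calculation gives a 62.3 kcal/mol reaction energy in electronic energy between the minima at the two ends of the path at B3LYP-D3(BJ)/def2-SVP in the gas phase. The first single point gives a 60.1 kcal/mol reaction energy in electronic energy between the minima at the two ends of the path at B3LYP/def2-SVP//B3LYP-D3(BJ)/def2-SVP in the gas phase. The second single point gives a 61.2 kcal/mol reaction energy in electronic energy between the minima at the two ends of the path at M06-2X/def2-TZVP//B3LYP-D3(BJ)/def2-SVP in the gas phase.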